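`[CH:5]#[N+:3][S-:2].C[C:7]#[CH:1]>>C[c:7]1[cH:5][n:3][s:2][cH:1]1`

`[CH:5]#[N+:3][S-:2].CO[C:7]#[CH:1]>>CO[c:7]1[cH:5][n:3][s:2][cH:1]1`

As drawn, from left to right, either reaction is a 1,3-dipolar cycloaddition of a nitrile sulfide to an alkyne.

Common to the methyl member and the methoxy member is the nitrile sulfide, a three-atom chain in which C5, bearing one hydrogen, is triple-bonded to N3, and N3 is singly bonded to S2, with a formal positive charge on N3 and a formal negative charge on S2. Its partner in each member is a terminal alkyne, with a triple bond between C7 and C1 and one hydrogen on C1. As drawn, no bond breaks, and two bonds form: C5-C7 and S2-C1. C5-N3 and C7-C1, triple in the reactants, remain as ring bonds in the product. The one change lies on C7, an atom that gains a bond: it carries a methyl group in the methyl member and a methoxy group, attached through its oxygen, in the methoxy member. Each product is a five-membered ring of C1, S2, N3, C5 and C7, with that group still on C7.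

The two barriers have the same kind of zero: the separated molecules; at 1.0 kcal/mol or less a gap counts as too close to call; the barriers are given in electronic energy, in the gas phase; the geometries come from B3LYP-D3(BJ)/def2-SVP for both levels.

The methyl member comes to a barrier of 8.3 kcal/mol at B3LYP-D3(BJ)/def2-SVP, the methoxy member to one of 6.5 kcal/mol; between the two lies a gap of 1.8 kcal/mol, the methoxy member being the lower.

At B3LYP-D3(BJ)/def2-TZVP one finds a barrier of 9.9 kcal/mol for the methyl member and of 8.3 kcal/mol for the methoxy member: the methoxy member has the lower barrier, by 1.6 kcal/mol.

The barriers move by +1.6 kcal/mol for the methyl member and by +1.8 kcal/mol for the methoxy member between B3LYP-D3(BJ)/def2-SVP and B3LYP-D3(BJ)/def2-TZVP; the gap, the methoxy member's barrier less the methyl member's, goes from -1.8 kcal/mol to -1.6 kcal/mol: a move of 0.2 kcal/mol.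

With 312 pairs of 247 reactions of this class counted, a barrier's move has a median size of 2.2 kcal/mol, a gap's move one of 0.2 kcal/mol, and eight of ten gaps move by no more than 0.6 kcal/mol; where the gap is called at B3LYP-D3(BJ)/def2-SVP, in 99 pairs, the order holds at B3LYP-D3(BJ)/def2-TZVP in 81, turns in none and is too close to call in 18; this pair is one of those counted.

If a further pair of this class is in question, the gap at B3LYP-D3(BJ)/def2-TZVP is usually found within 0.6 kcal/mol of the gap at B3LYP-D3(BJ)/def2-SVP; a single barrier is another matter: its median move, 2.2 kcal/mol, is at least twice the gap's, 0.2 kcal/mol; none of these numbers says how accurate either level is.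

This pair's gap moves by 0.2 kcal/mol, within the allowance of 0.6 kcal/mol; and the order stands: the lower barrier is the methoxy member's at B3LYP-D3(BJ)/def2-SVP and at B3LYP-D3(BJ)/def2-TZVP.

How often such an estimate holds was counted on some computed cases of the class; for further cases it may hold less often.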